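`FC(F)[C:8]#[N+:5][S-:9].CO/[CH:3]=[CH:1]/C=O>>CO[C@H:3]1[C:8](C(F)F)=[N:5][S:9][C@@H:1]1C=O`

`[CH:8]#[N+:5][S-:9].CO/[CH:3]=[CH:1]/C=O>>CO[C@H:3]1[CH:8]=[N:5][S:9][C@@H:1]1C=O`

As drawn, from left to right, either reaction is a 1,3-dipolar cycloaddition of a nitrile sulfide to an alkene.

One swap separates the two structures: the difluoromethyl member has a difluoromethyl group on C8, and the hydrogen member has a hydrogen atom there. That group sits directly on C8, an atom that gains a bond in the reaction. Everything else is shared. In each nitrile sulfide, C8 is triple-bonded to N5 and N5 is bonded to S9, with a formal plus charge on N5 and a formal minus charge on S9. The alkene partner is the same molecule in both reactions: a methoxy group on C3, an aldehyde group on C1, and those two groups trans across the C3-C1 double bond. Two bonds form, C8-C3 and S9-C1. No bond breaks outright as drawn. C3-C1 drops to a single bond, and C8-N5, triple in the reactant, is a double bond in the product. Each product is a neutral five-membered ring of three carbons, one nitrogen and one sulfur. Going round the ring, the atoms run C3, C8, N5, S9, C1. The methoxy group stays on C3, the aldehyde group on C1, and the varied group on C8.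

The two barriers have one kind of zero: the separated molecules; which barrier is the lower is said only for gaps over 1.0 kcal/mol; every barrier below is an electronic energy in the gas phase; no structure is optimised anew for either level: the geometries are those of B3LYP-D3(BJ)/def2-SVP.

The difluoromethyl member's barrier stands at 3.9 kcal/mol and the hydrogen member's at 6.2 kcal/mol at B3LYP-D3(BJ)/def2-SVP; between the two lies a gap of 2.3 kcal/mol, the difluoromethyl member being the lower.

At B3LYP-D3(BJ)/def2-TZVP one finds a barrier of 8.4 kcal/mol for the difluoromethyl member and of 9.4 kcal/mol for the hydrogen member, a gap of 1.0 kcal/mol: too close to call.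

Going from B3LYP-D3(BJ)/def2-SVP to B3LYP-D3(BJ)/def2-TZVP, the barrier of the difluoromethyl member moves by +4.5 kcal/mol, that of the hydrogen member by +3.2 kcal/mol; the gap, the hydrogen member's barrier less the difluoromethyl member's, goes from +2.3 kcal/mol to +1.0 kcal/mol: a move of 1.3 kcal/mol.

For the 522 pairs counted in this class, which 364 reactions make up, the same change of level moves a barrier by 2.7 kcal/mol in the median and a pair's gap by 0.4 kcal/mol, sizes without sign; eight of ten gaps move by 0.8 kcal/mol or less; among the 284 pairs with a called gap at B3LYP-D3(BJ)/def2-SVP the order is the same at B3LYP-D3(BJ)/def2-TZVP for 254, the other way round for none and too close to call for 30; this pair is one of those counted.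

Should a further pair of this class come up, the gap at B3LYP-D3(BJ)/def2-TZVP is usually found within 0.8 kcal/mol of the gap at B3LYP-D3(BJ)/def2-SVP; a single barrier is another matter: its median move, 2.7 kcal/mol, is at least twice the gap's, 0.4 kcal/mol; none of these numbers says how accurate either level is.

The gap of this pair moves by 1.3 kcal/mol, which lies beyond the 0.8 kcal/mol of eight in ten; the difluoromethyl member has the lower barrier at B3LYP-D3(BJ)/def2-SVP; at B3LYP-D3(BJ)/def2-TZVP the two are too close to call.

How often such an estimate holds was counted on some computed cases of the class; for further cases it may hold less often.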